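`CC(C)(C)[N+:9](=[CH2:4])[O-:6].Br[C:1]#[CH:3]`

The ring of atoms in which the bonds change has five atoms at the saddle point, C4, N9, O6, C3 and C1, and they come from the two molecules of this reaction: `CC(C)(C)[N+:9](=[CH2:4])[O-:6].Br[C:1]#[CH:3]>>CC(C)(C)[N:9]1[CH2:4][C:1](Br)=[CH:3][O:6]1`. As drawn, from left to right, this step is a 1,3-dipolar cycloaddition of a nitrone to an alkyne.

What does each molecule bring to that ring? The nitrone `[CH2:4]=[N+:9]([O-:6])C(C)(C)C` brings a chain of three atoms: C4, a methylene carbon with two hydrogens, is double-bonded to N9, and N9 is singly bonded to O6. As drawn, N9 carries a formal positive charge and O6 a formal negative charge. The alkyne `[CH:3]#[C:1]Br` brings two atoms, C1 and C3, joined by a triple bond.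

What stands on the reacting atoms? N9 bears a tert-butyl group, attached through its quaternary carbon. C1 bears a bromine atom. C3 is the terminal alkyne carbon and bears one hydrogen. C4 bears its two hydrogens, and O6 bears no group at all.

Which bonds form? There are two. C4-C1 forms and joins the methylene carbon of the nitrone to the bromine-bearing carbon of the alkyne. O6-C3 forms and joins the oxygen to the hydrogen-bearing carbon.

What happens to the bonds already there? C4-N9 drops to a single bond, and C1-C3 drops to a double bond. N9-O6 is drawn as a single bond on both sides of the arrow. The formal charges on N9 and O6 are absent from the drawn product.

What comes out? The product `CC(C)(C)[N:9]1[CH2:4][C:1](Br)=[CH:3][O:6]1` is a neutral ring of five atoms, running N9, C4, C1, C3, O6 and back to N9. The tert-butyl group stays on N9. The bromine atom stays on C1, which is now double-bonded to C3, and C3 keeps its hydrogen. C4 is a ring methylene between N9 and C1, and the nitrogen and oxygen stay neighbours in the ring.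

How far along its path, then, does the saddle point of this step lie, and where does that place the step among its class?

Counted from the complex of the two partners, the energies are electronic, at B3LYP-D3(BJ)/def2-SVP in the gas phase; how far a bond has come is measured by the share made of its change in Wiberg bond order from end to end of the path. The barrier comes to 15.3 kcal/mol, the reaction energy to -45.5 kcal/mol. The saddle point in numbers: C4-C1 2.18 Å (bond order 0.33) and O6-C3 2.16 Å (bond order 0.30).

There the two forming bonds have come 30% of their way on the mean; in its class, 223 steps computed alike, the median is 31% and eight of ten lie between 28% and 33%: this step lies inside that span. These steps split at their median reaction energy, -43.3 kcal/mol: the more downhill half has its saddle points at a median of 29%, the other half at 32%: in this class the bonds have come less far at the saddle points of the more downhill steps; this step is of the more downhill half. Three classes computed alike, in the order of their median reaction energies, each with that median and with the median of how far the bonds have come at its saddle points: this step's class, 223 steps: -43.3 kcal/mol, 31%; a transfer of two hydrogens from formic acid to an imine, drawn as one step, 37 steps: -17.3 kcal/mol, 50%; a loss of carbon monoxide from a pyrrole-2,3-dione to an imidoylketene, 49 steps: +39.7 kcal/mol, 75%. In this step's class the bonds have come within 3 points of the class's median in eight of ten or more of the steps: so much to allow for on a next step of the class; less far the more downhill that next step is. At the more reliable ωB97M-V/def2-TZVP the median reaction energy for the loss of carbon monoxide from a pyrrole-2,3-dione to an imidoylketene would be about +31 kcal/mol in place of +39.7 kcal/mol.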